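Take the step `COc1ccc([B:6](C)[CH2:2][C:9]#[N:5])cc1>>COc1ccc([B:6](C)[N:5]=[C:9]=[CH2:2])cc1`: B6-N5 has to be made and B6-C2 has to be broken. As drawn, from left to right, this step is a 1,3 shift of boron from carbon to nitrogen in alpha-boryl nitriles. On the left, B6 carries a methyl group, a benzene ring with a methoxy group on it, and C2, a methylene carbon tied to the cyano group made up of C9 and N5. On the right, the methyl group and the ring are still on B6, but the boron now sits on N5, and C2 is a methylene end. As drawn, C2-C9 rises to a double bond, and C9-N5, a triple bond on the left, is a double bond on the right. I read that as boron moving along the chain C2, C9, N5, from one end to the other.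

The saddle point and the minima on both sides were optimised at B3LYP-D3(BJ)/def2-SVP, and every other level here is a single point on those same structures. How high is the climb for this move? How much does that number differ when the energy of the same structures comes from another level? And where does the product lie against the reactant at each level?

Unless something else is named, barriers are counted from the reactant at its lowest located minimum and given in electronic energy, in the gas phase, at B3LYP-D3(BJ)/def2-SVP.

Start with a swap of the basis set alone: set against B3LYP-D3(BJ)/def2-SVP, B3LYP-D3(BJ)/6-31G(d)//B3LYP-D3(BJ)/def2-SVP moves the barrier, counted from the reactant at its lowest located minimum, by 0.5 kcal/mol: the two values count as about the same; both barriers are in electronic energy in the gas phase. Now a different functional and a different basis set at once: set against B3LYP-D3(BJ)/def2-SVP, M06-2X/def2-TZVP//B3LYP-D3(BJ)/def2-SVP lowers the barrier, counted from the reactant at its lowest located minimum, by 2.4 kcal/mol; both barriers are in electronic energy in the gas phase. Next, another functional on the basis set of the geometry's own level: set against B3LYP-D3(BJ)/def2-SVP, ωB97X-D/def2-SVP//B3LYP-D3(BJ)/def2-SVP moves the barrier, counted from the reactant at its lowest located minimum, by 0.4 kcal/mol: the two values count as about the same; both barriers are in electronic energy in the gas phase. The fourth case keeps that functional and swaps the basis set: set against B3LYP-D3(BJ)/def2-SVP, ωB97X-D/def2-TZVP//B3LYP-D3(BJ)/def2-SVP moves the barrier, counted from the reactant at its lowest located minimum, by 0.9 kcal/mol: the two values count as about the same; both barriers are in electronic energy in the gas phase.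

With the shifts laid out, the barriers themselves come next. One set of structures, the saddle point and the minima on both sides as optimised at B3LYP-D3(BJ)/def2-SVP, gives a barrier in electronic energy above the reactant at its lowest located minimum in the gas phase of 29.8 kcal/mol at B3LYP-D3(BJ)/def2-SVP, 30.8 kcal/mol at B3LYP/def2-SVP, 30.3 kcal/mol at B3LYP-D3(BJ)/6-31G(d), 27.4 kcal/mol at M06-2X/def2-TZVP, 29.4 kcal/mol at ωB97X-D/def2-SVP and 30.7 kcal/mol at ωB97X-D/def2-TZVP.

Now the far end of the path, the product `C=C=NB(C)c1ccc(OC)cc1` against the reactant `COc1ccc(B(C)CC#N)cc1`. The calculation starts from a -6.2 kcal/mol reaction energy in electronic energy between the reactant and the product, each at its lowest located minimum at B3LYP-D3(BJ)/def2-SVP in the gas phase. Next comes a -7.6 kcal/mol reaction energy in electronic energy between the reactant and the product, each at its lowest located minimum at B3LYP/def2-SVP//B3LYP-D3(BJ)/def2-SVP in the gas phase. Beside it stands a -2.3 kcal/mol reaction energy in electronic energy between the reactant and the product, each at its lowest located minimum at B3LYP-D3(BJ)/6-31G(d)//B3LYP-D3(BJ)/def2-SVP in the gas phase. The step then carries a -1.7 kcal/mol reaction energy in electronic energy between the reactant and the product, each at its lowest located minimum at M06-2X/def2-TZVP//B3LYP-D3(BJ)/def2-SVP in the gas phase. After that comes a -2.7 kcal/mol reaction energy in electronic energy between the reactant and the product, each at its lowest located minimum at ωB97X-D/def2-SVP//B3LYP-D3(BJ)/def2-SVP in the gas phase. The remaining entry for this move is a -0.2 kcal/mol reaction energy in electronic energy between the reactant and the product, each at its lowest located minimum at ωB97X-D/def2-TZVP//B3LYP-D3(BJ)/def2-SVP in the gas phase.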